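What could the forecaster see? It had the drawn structures, the bonds that change and the question asked, and what it lacked was any number of the calculation. The drawing is this: `c1coc([C@H:4]([F:7])[CH2:1][SiH3:3])c1>>[F:7][SiH3:3].c1coc([CH:4]=[CH2:1])c1`. As drawn, from left to right, this step is a four-centre beta-elimination of a 2-substituted ethylsilane. What can be read off it? C4 carries F7, a hydrogen and the five-membered furan ring. C1 is a methylene carbon bound to C4 and to Si3, and Si3 bears three hydrogens. One bond forms, Si3-F7. Two bonds break, Si3-C1 and C4-F7. C1-C4 rises to a double bond, and the products are `F[SiH3]` and `C=Cc1ccco1`. Nothing in this drawing gives a height or a distance, so everything beyond it has to be reasoned.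

The forecaster reasoned that fluorine would leave C4 ahead of everything else, with cationic character appearing on that carbon. It argued that the furan ring on C4 should stabilise that positive centre through its oxygen lone pair and its pi system. It thought that the silyl group on C1 would help the same centre through the carbon-silicon bond, and that this would bring the barrier down. Against that, the forecaster expected the four-centre arrangement to cost energy and to hold the barrier up. At the transition state C4-F7 should be well stretched, since ionisation was thought to lead. Si3-F7 should be partly formed and still long beside the final bond. The forecaster concluded that the transition state would be central, since the break at C4 would be far on while Si3-C1 and the new double bond would stand partway.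

What has to be known first? Whether one saddle point joins the two ends at all. The optimised structure has a single imaginary frequency of 410i cm-1, and the path runs in one stage.

How high is it? Before any energy can mean anything, the convention has to be fixed: barriers are counted from the minimum at the reactant end of the path; unless something else is named they are given in electronic energy, in the gas phase, at ωB97M-V/def2-TZVP//B3LYP-D3(BJ)/def2-SVP. Does the height depend on the method chosen? The barrier in electronic energy above the minimum at the reactant end of the path in the gas phase, always with the saddle point and the minima on both sides as optimised at B3LYP-D3(BJ)/def2-SVP, comes to 26.7 kcal/mol at B3LYP-D3(BJ)/def2-SVP, 25.2 kcal/mol at B3LYP-D3(BJ)/6-31G(d), 22.1 kcal/mol at B3LYP-D3(BJ)/def2-TZVP, 28.8 kcal/mol at PBE0-D3(BJ)/def2-SVP and 26.1 kcal/mol at ωB97M-V/def2-TZVP. The blind forecast of 30.0 kcal/mol for the barrier in electronic energy above the minimum at the reactant end of the path at ωB97M-V/def2-TZVP//B3LYP-D3(BJ)/def2-SVP in the gas phase came out 3.9 kcal/mol too high.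

What does a surrounding medium do to that climb? Going from the gas phase to the SMD (solvation model based on density) continuum model of acetonitrile at B3LYP-D3(BJ)/def2-SVP, in electronic energy, lowers the barrier, counted from the reactant at its lowest located minimum, by 5.9 kcal/mol. Going from the gas phase to the SMD (solvation model based on density) continuum model of toluene at B3LYP-D3(BJ)/def2-SVP, in electronic energy, lowers the barrier, counted from the reactant at its lowest located minimum, by 2.8 kcal/mol. And what does the whole step yield? The two ends stand apart by a reaction energy in electronic energy between the minima at the two ends of the path at ωB97M-V/def2-TZVP//B3LYP-D3(BJ)/def2-SVP in the gas phase that comes to -21.3 kcal/mol.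

Now the distances, one bond at a time. The breaking bond to fluorine comes first to mind, and the path opens with C4-F7 measuring 1.41 Å at the reactant end of the path. The optimised saddle structure has C4-F7 measuring 1.95 Å at the transition state. The forecast of 2.05 Å for C4-F7 came out 0.10 Å too long, which counts as a hit.

What about the bond being made? Its target is Si3-F7 measuring 1.63 Å at the product end of the path. The saddle structure has Si3-F7 measuring 1.90 Å at the transition state. The forecast of 1.90 Å for Si3-F7 came out exactly right, which counts as a hit.

That leaves the bond from silicon to carbon. The path opens with Si3-C1 measuring 1.91 Å at the reactant end of the path, and the saddle structure has Si3-C1 measuring 2.04 Å at the transition state.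

Lengths alone leave open how far each bond has come, and for that a further measure is needed: charges are IAO charges and bond orders are Wiberg bond orders in the IAO basis, at B3LYP-D3(BJ)/def2-SVP. The saddle structure carries a bond order of 0.28 for C4-F7 at the transition state, a bond order of 0.62 for Si3-C1 and a bond order of 0.33 for Si3-F7. Beside these stands a bond order of 1.23 for C1-C4.

Which atoms should be checked for charge? Fluorine and silicon, the pair being joined. The calculation assigns a charge of -0.33 e on F7 at the reactant end of the path, then a charge of -0.53 e on F7 at the transition state. The partner atom carries a charge of 0.63 e on Si3 at the reactant end of the path, then a charge of 0.78 e on Si3 at the transition state.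

And which motion carries the imaginary mode? Of the stretching of the three forming and breaking bonds in the imaginary mode, C4-F7 makes up 63%. Of the stretching of the three forming and breaking bonds in the imaginary mode, Si3-F7 makes up 25%. Of the stretching of the three forming and breaking bonds in the imaginary mode, Si3-C1 makes up 12%.

How far has each change gone? C4-F7 has made 67% of its change in bond order at the transition state. Si3-F7 has made 45% of its change in bond order. Si3-C1 has made 32% of its change in bond order. At the transition state, Si3-C1 is less advanced than C4-F7. Along the path Si3-C1 lags behind C4-F7. The three forming and breaking bonds have made 48% of their change in bond order on average at the transition state. The blind forecast that the transition state would be central holds: the transition state is central.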